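`Fc1ccc([C:9]#[N+:7][CH2-:8])cc1.FC(F)C[C:4]#[CH:1]>>Fc1ccc([C:9]2=[N:7][CH2:8][C:4](CC(F)F)=[CH:1]2)cc1`

`Fc1ccc([C:9]#[N+:7][CH2-:8])cc1.FC(F)(F)OC[C:4]#[CH:1]>>Fc1ccc([C:9]2=[N:7][CH2:8][C:4](COC(F)(F)F)=[CH:1]2)cc1`

The two reactions drawn here belong to one class: read from left to right, each is a 1,3-dipolar cycloaddition of a nitrile ylide to an alkyne.

In both reactions the nitrile ylide is the same molecule. C9 carries a phenyl ring with a fluorine para to it and is triply bonded to N7, which holds a formal positive charge; N7 is singly bonded to C8, a methylene carbon with a formal negative charge. The partner in both reactions is a terminal alkyne: C1 bears one hydrogen, and C4 is triply bonded to C1 and singly bonded to a side-chain methylene carbon. Two bonds form, C9-C1 and C8-C4, and none breaks. C1-C4, drawn triple in the alkyne, is drawn double in the product. The one group that is changed stands on the side-chain methylene carbon. In the difluoromethyl member that carbon carries a difluoromethyl group; in the trifluoromethoxy member it carries a trifluoromethoxy group, bound through its oxygen. In each member the group is attached two bonds away from C4, and the methylene carbon between them is neither a carbon that forms a new bond nor part of the ring closed by the reaction. Each product is a five-membered ring with one nitrogen. Its ring atoms in order are C9, N7, C8, C4 and C1, with a double bond between C9 and N7 and a double bond between C4 and C1. C8 is the ring's methylene carbon, C9 bears the fluorophenyl ring, C4 bears the side chain, and C1 bears its hydrogen.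

At 1.0 kcal/mol or less a gap counts as too close to call; the level and the medium stay the same throughout: B3LYP-D3(BJ)/def2-SVP, in the gas phase; both kinds of energy rest on the geometries computed at B3LYP-D3(BJ)/def2-SVP, and the harmonic frequencies are computed there too; both members' barriers are counted from the separated molecules; a zero-point-corrected energy holds the electronic energy and the zero-point energy of the harmonic vibrations.

The difluoromethyl member comes to a barrier of 5.5 kcal/mol in electronic energy, the trifluoromethoxy member to one of 2.6 kcal/mol; the trifluoromethoxy member's is the lower by 2.9 kcal/mol.

In the zero-point-corrected energy the calculation gives 6.1 kcal/mol for the difluoromethyl member and 3.1 kcal/mol for the trifluoromethoxy member; the gap is 3.0 kcal/mol, and the lower barrier is the trifluoromethoxy member's.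

From electronic energy to the zero-point-corrected energy the difluoromethyl member's barrier moves by +0.6 kcal/mol and the trifluoromethoxy member's by +0.5 kcal/mol: the gap (the trifluoromethoxy member's barrier less the difluoromethyl member's) goes from -2.9 kcal/mol to -3.0 kcal/mol and so moves by 0.1 kcal/mol.

Among 136 counted pairs that 153 reactions of the class form, the median size of a barrier's move is 0.9 kcal/mol, that of a gap's move 0.2 kcal/mol; 0.4 kcal/mol or less holds for eight of ten gaps; the order that is called in electronic energy, in 99 pairs, stands in the zero-point-corrected energy in 94, is turned round in none and is too close to call in 5; this pair is one of those counted.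

For a further pair of this class, the estimate of the gap in the zero-point-corrected energy is the gap in electronic energy, to within 0.4 kcal/mol in eight cases of ten; a single barrier is another matter: its median move, 0.9 kcal/mol, is at least twice the gap's, 0.2 kcal/mol; what is counted is how the change of the kind of energy carries through a pair, not the error of the harmonic treatment.

The gap of this pair moves by 0.1 kcal/mol, which lies within the 0.4 kcal/mol of eight in ten; the trifluoromethoxy member has the lower barrier in electronic energy and in the zero-point-corrected energy alike: the order holds.

How often such an estimate holds was counted on some computed cases of the class; for further cases it may hold less often.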